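Which bonds are made and broken in the step `COC(OC)[N:7]=[C:4]=[N:1]C.C[C:6](=[O:5])[OH:10]>>COC(OC)/[N:7]=[C:4](/[NH:1]C)[O:5][C:6](C)=[O:10]`?

The step drawn here, read from left to right, is an addition of a carboxylic acid to a carbodiimide over a ring of six, giving the O-acylisourea.

The bonds to make are N1-H10 and C4-O5, and the bond to break is O10-H10. In the carbodiimide, C4 stands between N1 and N7: N1 bears a methyl group, and N7 bears a carbon with two methoxy groups and one hydrogen. The acid is acetic acid, with a methyl group on C6, the carbonyl oxygen O5 and the hydroxyl oxygen O10, which holds H10. H10 passes from O10 to N1, and N1 in the product bears the former H10 and its methyl group. N1-C4 drops to a single bond. O5 becomes the oxygen that joins C4 to C6, and O5-C6 drops to a single bond. C6-O10 rises to a double bond, which makes O10 the carbonyl oxygen of the acetyl group in the product. C4 in the product is bonded to N1, to O5 and, by a double bond, to N7.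

One level serves throughout, B3LYP-D3(BJ)/def2-SVP, and the energies are electronic; every structure stays as optimised in the gas phase; a solvent model changes the energy alone; a barrier is counted from the separated molecules. This step's barrier is 2.0 kcal/mol in the gas phase and 4.1 kcal/mol in a conductor-like polarizable continuum model of toluene; the shift with the change of medium is +2.1 kcal/mol. Among the steps counted for the class, 31 in all, eight of ten shifts lie from +1.7 kcal/mol to +2.6 kcal/mol, around a median of +2.3 kcal/mol; this step, itself counted, lies within that span. When a further step of the class is taken up, add 2.3 kcal/mol to the value in the gas phase, and the result estimates that step's barrier in the conductor-like model of toluene, plus or minus 0.6 kcal/mol (so far does the span reach from its median); the margin is on the shift alone, not on how true the continuum model is. On the present step 2.0 kcal/mol plus 2.3 kcal/mol comes out at 4.3 kcal/mol; computed in the conductor-like model of toluene, the barrier is 4.1 kcal/mol; the two lie 0.2 kcal/mol apart, inside the margin; without the 2.3 kcal/mol of the rule the gap is 2.1 kcal/mol. On the same geometries the more reliable ωB97M-V/def2-TZVP gives this step a gas-phase barrier of 8.5 kcal/mol.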